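Start with what sits at the reacting atoms of `[CH2:3]=[S+:4][O-:6].C[C:5]#[C:7]c1cccc(C#N)c1>>C[C:5]1=[C:7](c2cccc(C#N)c2)[O:6][S:4][CH2:3]1`: two hydrogens on C3, a methyl group on C5, and on C7 a benzene ring that carries a cyano group meta to C7. As drawn, from left to right, this step is a 1,3-dipolar cycloaddition of a sulfine (a thiocarbonyl oxide) to an alkyne. What do you have on the left? `[CH2:3]=[S+:4][O-:6]` is the sulfine, a chain of three atoms in which C3 is double-bonded to S4 and S4 is singly bonded to O6; as drawn, S4 carries a positive formal charge and O6 a negative one. `C[C:5]#[C:7]c1cccc(C#N)c1` is the alkyne, with C5 and C7 joined by a triple bond. And on the right? You have one molecule, `C[C:5]1=[C:7](c2cccc(C#N)c2)[O:6][S:4][CH2:3]1`, a five-membered ring of three carbons, one sulfur and one oxygen, with no formal charges. Which bonds are new? Two: C3-C5 forms between the methylene end and the carbon bearing the methyl group, and O6-C7 forms between the oxygen and the carbon bearing the benzene ring. Which bonds are gone? You will find no pair of atoms that parts: C3-S4 drops to a single bond, and C5-C7 drops from a triple to a double bond. Each reaction energy is taken between the separate, relaxed molecules of the two sides; all energies are electronic energies in the gas phase; only the level of the energy changes: the geometries are those of B3LYP-D3(BJ)/def2-SVP. For this step the calculation gives a reaction energy of -53.9 kcal/mol at B3LYP/def2-SVP and of -61.4 kcal/mol at B3LYP-D3(BJ)/def2-SVP; that is a shift of -7.5 kcal/mol. Over 679 counted steps of this class, the median shift is -8.7 kcal/mol and eight of ten fall between -10.6 kcal/mol and -6.5 kcal/mol; among those counted, this step lies inside that span. Given a further step of the class, the reaction energy at B3LYP-D3(BJ)/def2-SVP is estimated as the one at B3LYP/def2-SVP less 8.7 kcal/mol, allowing 2.2 kcal/mol, as far as that span reaches from the median; the margin is on the shift between the two levels alone, not on how accurate either level is. Applied to this step, the rule turns -53.9 kcal/mol into -62.6 kcal/mol (less 8.7 kcal/mol), against -61.4 kcal/mol at B3LYP-D3(BJ)/def2-SVP; 1.2 kcal/mol apart, inside the margin. Oxidised sulfur needs a larger basis than def2-SVP. With the geometries unchanged, a better level, ωB97M-V/def2-TZVP, gives this step a reaction energy of -49.4 kcal/mol.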